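The bonds to be made and broken can be read from the labelled atoms of this reaction: `COC/[C:9](C)=[S+:4]/[O-:8].c1coc([C:1]#[CH:6])n1>>COC[C@:9]1(C)[S:4][O:8][CH:6]=[C:1]1c1ncco1`. The step drawn here, read from left to right, is a 1,3-dipolar cycloaddition of a sulfine (a thiocarbonyl oxide) to an alkyne. Two new bonds have to be made, C9-C1 and O8-C6. The C9-S4 double bond drops to a single bond, and the C1-C6 triple bond drops to a double bond. No drawn connection between atoms is lost altogether.

The sulfine is a short open chain of three reacting atoms, C9, S4 and O8. C9 is its carbon end: it carries a methyl group and a methoxymethyl group and has no hydrogen. S4 is the central atom, with a double bond to C9, a single bond to O8 and a formal positive charge. O8 is the terminal oxygen, with a formal negative charge and no other neighbour.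

The other partner is a terminal alkyne. C6 is its open end and carries one hydrogen. C1 is the inner alkyne carbon and carries a five-membered oxazole ring, attached through the ring carbon that lies between the ring oxygen and the ring nitrogen. None of the oxazole atoms is among the labelled reacting atoms.

As drawn, C9 pairs with C1, the alkyne carbon bearing the oxazole, and O8 pairs with the terminal carbon C6. At the saddle point the reacting atoms C9, S4, O8, C6 and C1 form a ring of five atoms.

The product holds a new five-membered ring with sulfur and oxygen side by side and no formal charges. C9 is now a stereocentre, drawn as one configuration, bearing methyl, methoxymethyl, S4 and C1. C6 bears its hydrogen and O8, and C1 keeps the oxazole.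

Counted from the separated molecules: electronic energies, gas phase, geometries from B3LYP-D3(BJ)/def2-SVP throughout. -11.0 kcal/mol: by so much this step's barrier moves from B3LYP/def2-SVP, 18.7 kcal/mol, to B3LYP-D3(BJ)/def2-SVP, 7.7 kcal/mol. Its class, 511 steps computed alike, has a median of -8.9 kcal/mol for that change, with eight of ten from -10.6 kcal/mol to -6.8 kcal/mol: this step lies under the lower end of that span. In eight of ten or more of these steps the class's median, added to the barrier at B3LYP/def2-SVP, gave the barrier at B3LYP-D3(BJ)/def2-SVP to within 2.1 kcal/mol: on a next step of the class computed alike allow for that much. For this step too the sum came within the allowance: 9.8 kcal/mol, 2.1 kcal/mol from its barrier at B3LYP-D3(BJ)/def2-SVP. Oxidised sulfur needs a larger basis than def2-SVP. On the same geometries the more reliable ωB97M-V/def2-TZVP gives this step a barrier of 19.2 kcal/mol.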